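`Cl/[CH:8]=[CH:6]/[CH:2]=[CH2:3].C=CC(=O)[CH:4]=[CH2:5]>>C=CC(=O)[C@@H:4]1[CH2:3][CH:2]=[CH:6][C@H:8](Cl)[CH2:5]1`

`CO/[CH:8]=[CH:6]/[CH:2]=[CH2:3].C=CC(=O)[CH:4]=[CH2:5]>>C=CC(=O)[C@H:4]1[CH2:3][CH:2]=[CH:6][C@@H:8](OC)[CH2:5]1`

The two reactions drawn here belong to one class: read from left to right, each is a Diels-Alder reaction.

The single change between the two structures is the group on C8: the chloro member carries a chlorine atom there, and the methoxy member carries a methoxy group, joined through its oxygen. The rest of the two drawings is identical, except that the products are drawn with opposite handedness at both C4 and C8; the hand is arbitrary, as each reaction gives both enantiomers. In each member the diene is a chain of four carbons, C3, C2, C6 and C8, with C3 as its bare methylene end. Its partner is divinyl ketone, a carbonyl with a vinyl group on each side. Only one of those vinyl groups reacts, the one made of C4 and C5, with C5 as its methylene end, and C4 is the carbon attached to the carbonyl. Two bonds form, C3-C4 and C8-C5, and no two atoms bonded in the reactants come apart. C3-C2, C6-C8 and C4-C5 each drop to a single bond, and C2-C6 rises to a double bond. The changed group sits directly on C8, an atom that gains one of the new bonds. Each product is a six-membered carbon ring with its double bond at C2-C6, the chlorine atom or methoxy group on C8, and on C4 the carbonyl with its untouched vinyl group.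

Both media are asked on one set of geometries, optimised in the gas phase; the zero of both barriers is the separated molecules; which barrier is the lower is said only for gaps over 1.0 kcal/mol; the barriers are told in electronic energy, all of them at B3LYP-D3(BJ)/def2-SVP.

In the gas phase the barrier is 8.9 kcal/mol for the chloro member and 10.5 kcal/mol for the methoxy member, a gap of 1.6 kcal/mol with the chloro member as the lower.

For the chloro member the barrier in a conductor-like polarizable continuum model of toluene is 9.0 kcal/mol, for the methoxy member it is 10.8 kcal/mol: the two lie 1.8 kcal/mol apart, and the chloro member has the lower barrier.

With the change of medium the chloro member's barrier moves by +0.1 kcal/mol and the methoxy member's by +0.3 kcal/mol; the gap between the two, counted as the methoxy member's barrier less the chloro member's, changes from +1.6 kcal/mol to +1.8 kcal/mol, by 0.2 kcal/mol.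

With 3,493 pairs of 3,736 reactions of this class counted, by size, the median move is 0.4 kcal/mol for a barrier and 0.2 kcal/mol for a gap, and eight gaps of ten move by 0.5 kcal/mol or less; the order that is called in the gas phase, in 2,041 pairs, stands in the conductor-like model of toluene in 1,891, is turned round in none and is too close to call in 150; this pair is among those counted.

If a further pair of this class is in question, carry the gap over from the gas phase to the conductor-like model of toluene unchanged and allow 0.5 kcal/mol, which covers eight cases of ten; the barriers themselves move at least twice as far: 0.4 kcal/mol in the median against 0.2 kcal/mol; how true the continuum model is lies outside these numbers.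

For this pair the gap's move is 0.2 kcal/mol: within the 0.5 kcal/mol of eight in ten; the chloro member has the lower barrier in the gas phase and in the conductor-like model of toluene alike: the order holds.

How often such an estimate holds was counted on some computed cases of the class; for further cases it may hold less often.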